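What does the barrier of this step, `N[C:8](O)=[O:3].C[C:6](C)=[CH2:7]>>C[C:6]1(C)[C:8](N)(O)[O:3][CH2:7]1`, come to in two kinds of calculation, and what should I allow for on a next step of its kind?

The bonds that change in this step: a carbon-carbon bond forms, a carbon-oxygen bond forms, a carbon-carbon double bond becomes a single bond and a carbon-oxygen double bond becomes a single bond; the members of its class, steps that start from two molecules, drawn from a public data set and recomputed here, share this pattern. The sorting looks at the changing bonds and at which of them share an atom, at nothing beyond in the molecules; the members hold up to 10 non-hydrogen atoms.

Start with the labels: C6-C8 and C7-O3 are the two bonds to make. C6-C7 drops to a single bond and C8-O3 drops to a single bond. One molecule is carbamic acid. Its carbonyl carbon C8 carries an amino group and a hydroxyl group, and O3 is the doubly bonded oxygen on that carbon. The other molecule is isobutene, whose double bond joins C6, the carbon with the two methyl groups, to C7, a methylene end with two hydrogens. The pairing is crosswise: C6 bonds to the acid's carbon C8, and the methylene end C7 bonds to the acid's oxygen O3. At the saddle point the reacting atoms C6, C7, C8 and O3 form a ring of four atoms. What is new in the product is a four-membered ring, an oxetane. In it C6 bears its two methyl groups as well as C7 and C8, C8 bears the amino and hydroxyl groups with single bonds only, and O3 is the ring oxygen between C8 and C7.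

Gas phase, electronic energies, barriers from the separated molecules; the geometries come from B3LYP-D3(BJ)/def2-SVP. This step's barrier is 64.8 kcal/mol at B3LYP-D3(BJ)/def2-SVP and 68.6 kcal/mol at ωB97M-V/def2-TZVP: it moves by +3.8 kcal/mol. Eight of ten of the 193 steps of its class computed alike show a move between -0.5 kcal/mol and +3.1 kcal/mol, with a median of +1.0 kcal/mol: this step lies over the upper end of that span. The class moves by +1.0 kcal/mol in the median, by less than its allowance; on a single step the median may help or not; for a next step computed alike expect the barrier at ωB97M-V/def2-TZVP within 2.1 kcal/mol of its barrier at B3LYP-D3(BJ)/def2-SVP plus the class's median: of the steps counted, eight of ten or more bear that out. This step itself: 64.8 kcal/mol at B3LYP-D3(BJ)/def2-SVP against 68.6 kcal/mol at ωB97M-V/def2-TZVP, 3.8 kcal/mol apart; with the median added 65.8 kcal/mol, 2.8 kcal/mol apart: outside the allowance. This step is one of the 193 steps counted.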